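How high is the barrier when an amide nitrogen carries an aromatic ring and the carbonyl swings about that bond? I turn to the drawings first, and I take them in order.

Here is compound P: `c1c[c:5]([N:1]([CH2:2]c2ccccc2)[C:4](=[O:3])C)c(cc1)SCC`. Here is compound Q: `C1C[CH:12]([CH2:13]CC1)[C:6]([N:8]([c:7]1nc2c(cccc2OCC)[s:10]1)[CH2:11]c1cnccc1)=[O:9]`. The energies and geometries rest on OrbMol v2, which is a neural network potential.

I read the first drawing atom by atom. N1 holds three groups. C4 is the carbonyl carbon, with O3 and a methyl group on it. C2 is a methylene that leads to a phenyl ring. C5 belongs to a benzene ring, and the ring carbon beside it carries an ethylthio group.

Now the second drawing. N8 holds three groups as well. C6 is the carbonyl carbon, with O9 and C12 of a cyclohexane ring on it. C11 is a methylene that leads to a pyridine ring. C7 sits in a benzothiazole, bonded to S10 and to the ring nitrogen, and the fused benzene ring carries an ethoxy group.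

Each shows a turn about the bond from carbon to nitrogen in an N-aryl amide. I list what is alike at the axis: a carbonyl carbon, a nitrogen, and on that nitrogen a methylene and an aromatic ring carbon. I list what differs there: a methyl group on C4 against a cyclohexane ring on C6, and a benzene ring on N1 against a benzothiazole on N8.

I begin with the acetyl case. At the start C2 of compound P stands on the side of O3, and at the end C5 does. What does the axis bond do on the way? C4-N1 of compound P reads 1.44 Å in the transition state, against 1.37 Å at the start and 1.37 Å at the end. Now I turn to the energy. Barriers count from the starting form, as gas-phase electronic energy. That count gives a barrier of 19.2 kcal/mol for compound P. Each barrier comes from one starting conformer only. I check where the turn ends. Counted from the start, the final form of compound P is 4.7 kcal/mol higher.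

Now the cyclohexane case. C11 and C7 of compound Q trade places: C11 is on the side of O9 at the start, C7 at the end. I follow the oxygen against each group. At the start the torsion O9-C6-N8-C11 of compound Q is about 10°, at the transition state 84°, at the end about 170°. The dihedral angle O9-C6-N8-C7 of compound Q is about -165° at the start, -66° at the saddle point and about -5° at the end. At the saddle point both groups on N8 of compound Q lean toward O9, one on each face of the carbonyl plane. What does the axis bond do here? At the transition state C6-N8 of compound Q comes to 1.45 Å; it is 1.39 Å at the start and 1.38 Å at the end. What does the nitrogen do? At the transition state the angle sum at N8 of compound Q comes to about 355°; it is 360° at the start and 360° at the end. The tilt about C7-N8, counted from flat, of compound Q is about 40° at the start, about 10° at the saddle and about 10° at the end. And the carbonyl? At the start C6-O9 of compound Q is 1.22 Å, at the saddle point 1.20 Å, at the end 1.22 Å. Does the ring on C6 stay still? C6-C12 of compound Q turns as well on the way. The torsion angle N8-C6-C12-C13 of compound Q reads -177° at the saddle point, against about -115° at the start and about 145° at the end.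

Now I have a 9.8 kcal/mol barrier for compound Q. The second minimum of compound Q sits 5.2 kcal/mol above the first. I also note a barrier of 4.6 kcal/mol for the way back of compound Q. One saddle point was located for each molecule, and more may exist. A word on the method. The potential mimics ωB97M-V with def2-TZVPD. Which barrier is higher, then? The barrier of compound P is 9.4 kcal/mol higher than that of compound Q. I look back at both drawings. The molecules differ in more than the groups beside the axis.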